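What does a cyano group at the meta position of the aryl ring do to the addition of the carbene `F[C]F` to the terminal alkyne `C#CC(C)(C)c1cccc(C#N)c1`, compared with the phenyl partner `C#CC(C)(C)c1ccccc1`?

The reaction as drawn is `[F:8][C:3][F:9].CC(C)(c1cccc(C#N)c1)[C:5]#[CH:2]>>CC(C)(c1cccc(C#N)c1)[C:5]1=[CH:2][C:3]1([F:8])[F:9]`. C3 is the carbene carbon and carries two fluorine atoms. C2 is the alkyne end and carries one hydrogen. C5 is the inner alkyne carbon and carries a quaternary carbon with two methyl groups and the aryl ring. Two bonds form, C3-C2 and C3-C5, and the drawn triple bond between C2 and C5 becomes a double bond in `CC(C)(C1=CC1(F)F)c1cccc(C#N)c1`. The product has a three-membered ring.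

The one change lies further off. The cyano group stands on the ring, on no reacting atom and on no atom next to one, and the quaternary carbon lies between the ring and the triple bond. The atoms around C2, C3 and C5 are drawn alike in both members.

From the structures one would expect the saturated quaternary carbon to cut any conjugation between the ring and the triple bond. The forecaster reasoned that only a weak inductive pull of the cyano group would reach the alkyne. The forecaster argued that the carbene would be electrophilic and that the alkyne of the 3-cyanophenyl member would be a marginally poorer donor. The forecaster concluded that the two barriers would be effectively the same, with a small residual that would favour the phenyl member.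

Energies are given in electronic energy at ωB97M-V/def2-TZVP//B3LYP-D3(BJ)/def2-SVP in the gas phase and a barrier is counted from the separated molecules, unless something else is named. On the direction of the effect: the blind forecast that the two barriers would come out about the same does not hold: the barrier in electronic energy above the separated molecules at ωB97M-V/def2-TZVP//B3LYP-D3(BJ)/def2-SVP in the gas phase for the 3-cyanophenyl member, 11.1 kcal/mol, is lower than that for the phenyl member, 12.2 kcal/mol. The blind forecast of 0.3 kcal/mol for the gap between the two barriers in electronic energy above the separated molecules at ωB97M-V/def2-TZVP//B3LYP-D3(BJ)/def2-SVP in the gas phase came out 0.8 kcal/mol too small. From member to member, the barrier in electronic energy above the separated molecules at ωB97M-V/def2-TZVP//B3LYP-D3(BJ)/def2-SVP in the gas phase of the 3-cyanophenyl member lies 1.1 kcal/mol below that of the phenyl member.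

Now the transition states, starting from C3-C5 at the substituted alkyne carbon. By bond order is meant the Wiberg bond order in the IAO basis, at B3LYP-D3(BJ)/def2-SVP. The two members are about the same in the C3-C5 distance, the mean share of their change in bond order that the two forming bonds have made and the synchronicity, all at the transition state. Then comes C3-C2, the bond to the alkyne end: C3-C2 at the transition state of the 3-cyanophenyl member, 2.53 Å, is longer than that bond at the transition state of the phenyl member, 2.49 Å. Each member has its own pair of distances: C3-C2 at the transition state of the phenyl member, 2.49 Å, is longer than C3-C5, 1.96 Å, and C3-C2 at the transition state of the 3-cyanophenyl member, 2.53 Å, is longer than C3-C5, 1.95 Å. On the place of the saddle point along the path, the transition state is early in both members.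

At the end of the step, the reaction energy in electronic energy between the separate, relaxed molecules of the two sides at ωB97M-V/def2-TZVP//B3LYP-D3(BJ)/def2-SVP in the gas phase for the phenyl member, -51.0 kcal/mol, and that for the 3-cyanophenyl member, -51.0 kcal/mol, are about the same. For the same two members, the barrier in electronic energy above the separated molecules at B3LYP-D3(BJ)/def2-SVP in the gas phase for the phenyl member, 5.7 kcal/mol, is higher than that for the 3-cyanophenyl member, 3.8 kcal/mol.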